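The groups at the reacting atoms can be read straight off the drawn reaction, `N#CC[N:9]=[N+:3]=[N-:6].C1CC([CH:1]=[CH2:2])C1>>N#CC[N:9]1[N:3]=[N:6][C@H:1](C2CCC2)[CH2:2]1`. The azide `N#CC[N:9]=[N+:3]=[N-:6]` is a chain of three nitrogens, N9, N3 and N6, with a formal positive charge on the central N3 and a formal negative charge on the terminal N6. N9 is the substituted end of that chain: it bears a methylene carbon, and this carbon bears the cyano group. N6, at the other end, carries no substituent. The alkene `[CH2:2]=[CH:1]C1CCC1` has its double bond between C1 and C2. C1 bears one hydrogen and a cyclobutane ring, attached through one of the ring carbons. C2 is a methylene end with two hydrogens and no carbon substituent. The four-membered ring therefore stands directly on a reacting atom, whereas the cyano group stands on the carbon next to one. The product is `N#CCN1C[C@@H](C2CCC2)N=N1`. As drawn, from left to right, this step is a 1,3-dipolar cycloaddition of an azide to an alkene.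

Two bonds form in this step, N9-C2 and N6-C1, and each joins one end of the azide chain to one end of the alkene. The substituted nitrogen N9 bonds to the methylene end C2, and the unsubstituted nitrogen N6 bonds to C1, the carbon that holds the cyclobutane ring. N9-N3 drops to a single bond, and C2-C1 drops to a single bond. N3-N6 is drawn as a double bond on both sides of the arrow. No atom leaves either molecule, and the product holds every atom of both. In the product, N9, N3, N6, C1 and C2 make up a ring of five atoms, and the formal charges on N3 and N6 are gone. N9 now has three neighbours: the methylene carbon of the side chain, N3 and C2. C1 has four different neighbours: its hydrogen, N6, C2 and the cyclobutane carbon, and the product is drawn with one configuration at this centre. The cyano group and the cyclobutane ring appear unchanged in the product. At the saddle point, the reacting atoms form a ring of five atoms.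

At B3LYP-D3(BJ)/def2-SVP in the gas phase: electronic energies, counted from the complex of the two partners; a bond's progress is the share made of its change in Wiberg bond order between the path's two ends. The step has a barrier of 17.5 kcal/mol and a reaction energy of -26.1 kcal/mol. The saddle point has N9-C2 at 2.17 Å (bond order 0.32) and N6-C1 at 2.18 Å (bond order 0.33). The 434 steps of its class, computed alike, have a median of 35% for how far the two forming bonds have come at the saddle point, and eight of ten lie between 26% and 39%; here it is 33% on the mean: this step lies inside that span. Halved at the median of their reaction energies, -21.0 kcal/mol, these steps show a median of 34% at the saddle points of the more downhill half and of 37% in the other half: in this class the bonds have come less far at the saddle points of the more downhill steps; this step is of the more downhill half. Three classes computed alike, in the order of their median reaction energies, each with that median and with the median of how far the bonds have come at its saddle points: 274 steps of the kind a retro-Diels-Alder loss of dinitrogen from a 3,6-dihydropyridazine to a diene: -31.5 kcal/mol, 38%; this step's own class, 434 steps: -21.0 kcal/mol, 35%; 67 steps of the kind a [1,7]-sigmatropic hydrogen shift: -3.7 kcal/mol, 49%. On a next step of this step's class allow for 9 points to either side of the class's median: eight of ten or more of its steps lie within that; less far the more downhill that next step is.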